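The isopropoxy member is `CC(C)O/[C:9](=[CH:6]/[O:4][C:8](C)=O)[C:7](C)=[O:5]>>CC(C)O/[C:9]([CH:6]=[O:4])=[C:7](\C)[O:5][C:8](C)=O` and the cyanomethyl member is `C[C:8](=O)[O:4]/[CH:6]=[C:9](/CC#N)[C:7](C)=[O:5]>>C[C:8](=O)[O:5]/[C:7](C)=[C:9](/CC#N)[CH:6]=[O:4]`.

As drawn, from left to right, either reaction is a 1,5-shift of an acyl group between the two oxygens of an enol ester of a 1,3-dicarbonyl compound.

Both reactions share the same working parts: a three-carbon chain C7, C9, C6 with an oxygen at each end, and an acetyl group that passes from one oxygen to the other. In each reactant, C6 carries one hydrogen and O4, and O4 carries the acetyl group through its carbonyl carbon C8. C6 is double-bonded to C9. C7 is a ketone carbon, with a methyl group and a double bond to O5. In both members O5-C8 forms and O4-C8 breaks. C6-O4 rises to a double bond and O5-C7 drops to a single bond. C7-C9 rises to a double bond and C9-C6 drops to a single bond. The one group that is changed sits on C9: the isopropoxy member has an isopropoxy group there, joined through its oxygen, and the cyanomethyl member has a cyanomethyl group, joined through its methylene carbon. C9 belongs to neither the bond that forms nor the bond that breaks, and it stands two bonds from O4 and two from O5. Each product is an aldehyde at C6, with O4 as its carbonyl oxygen, and an enol ester at C7, which keeps its methyl group and carries the acetyl group on O5.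

The geometries come from the gas phase for both media; gaps of 1.0 kcal/mol or less are left uncalled; all barriers here are electronic energies from one level, B3LYP-D3(BJ)/def2-SVP; either member's barrier starts from the reactant at its lowest located minimum.

The isopropoxy member's barrier stands at 16.2 kcal/mol and the cyanomethyl member's at 18.0 kcal/mol in the gas phase; between the two lies a gap of 1.8 kcal/mol, the isopropoxy member being the lower.

In a conductor-like polarizable continuum model of toluene the calculation gives 17.0 kcal/mol for the isopropoxy member and 18.0 kcal/mol for the cyanomethyl member: 1.0 kcal/mol apart, and so too close to call.

The isopropoxy member's barrier moves by +0.8 kcal/mol from the gas phase to the conductor-like model of toluene, the cyanomethyl member's by 0.0 kcal/mol: the gap (the cyanomethyl member's barrier less the isopropoxy member's) goes from +1.8 kcal/mol to +1.0 kcal/mol and so moves by 0.8 kcal/mol.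

For the 311 pairs counted in this class, which 235 reactions make up, barriers move by 0.3 kcal/mol in the median, gaps by 0.2 kcal/mol, each taken without its sign; in eight of ten pairs the gap moves by 0.5 kcal/mol at most; counted over the 175 pairs whose gap is called in the gas phase: the same order in the conductor-like model of toluene in 158, the other order in none, too close to call in 17; this pair is among those counted.

As for a further pair of this class, the estimate of the gap in the conductor-like model of toluene is the gap in the gas phase, to within 0.5 kcal/mol in eight cases of ten; a single barrier moves further, though by less than twice as much: 0.3 kcal/mol in the median against 0.2 kcal/mol; none of these numbers says how accurate the continuum model is.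

The gap of this pair moves by 0.8 kcal/mol, which lies beyond the 0.5 kcal/mol that covers eight cases of ten; the isopropoxy member has the lower barrier in the gas phase; in the conductor-like model of toluene the two are too close to call.

How often such an estimate holds was counted on some computed cases of the class; for further cases it may hold less often.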